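`C/[N+:9]([CH2-:6])=[CH:5]\C#N.FC(F)(F)C(F)(F)[CH:2]=[CH2:8]`

A cyano group sits on C5, a methyl group on N9 and a pentafluoroethyl group on C2 in the step as drawn: `C/[N+:9]([CH2-:6])=[CH:5]\C#N.FC(F)(F)C(F)(F)[CH:2]=[CH2:8]>>C[N:9]1[CH2:6][CH2:8][C@H:2](C(F)(F)C(F)(F)F)[C@@H:5]1C#N`. The step drawn here, read from left to right, is a 1,3-dipolar cycloaddition of an azomethine ylide to an alkene.

What is each molecule on the left? The azomethine ylide `[CH2-:6]/[N+:9](C)=[CH:5]/C#N` has a chain of three reacting atoms: C6, N9 and C5. N9 bears a formal positive charge and C6 a formal negative one. C6 is a methylene end, C5 bears one hydrogen, and a double bond joins N9 to C5. The alkene `[CH2:8]=[CH:2]C(F)(F)C(F)(F)F` has its double bond at the end of the chain: C2 bears one hydrogen and C8 is a methylene end.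

And what is the molecule on the right? The product `CN1CC[C@H](C(F)(F)C(F)(F)F)[C@@H]1C#N` is a saturated five-membered ring of four carbons and one nitrogen, with no formal charge on any atom.

Which bonds are new? C5-C2 forms between the cyano-bearing carbon of the ylide and the substituted carbon of the alkene. C6-C8 forms between the two methylene ends.

Which bonds are gone? C2-C8 drops to a single bond. The double bond drawn at the nitrogen of the ylide is a single bond in the product.

What sits at the reacting atoms on the right? C2 and C5 are neighbours, each bearing one hydrogen and its group, and both are drawn as stereocentres with a defined configuration. N9 is bonded to three carbons: the methyl carbon, C6 and C5.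

By reaction energy is meant the difference between the separate, relaxed molecules of the two sides; electronic energies in the gas phase are used throughout; the geometries come from B3LYP-D3(BJ)/def2-SVP and stay the same at both levels. This step's reaction energy is -60.2 kcal/mol at M06-2X/def2-TZVP and -64.8 kcal/mol at ωB97M-V/def2-TZVP, a shift of -4.6 kcal/mol. Within the class, over 449 counted steps, shifts run from -5.3 kcal/mol to -3.6 kcal/mol in eight cases of ten, with a median of -4.5 kcal/mol; this step is among those counted and lies inside that span. As to a further step of the class, the class's rule gives its reaction energy at ωB97M-V/def2-TZVP as the one at M06-2X/def2-TZVP less 4.5 kcal/mol, allowing 0.9 kcal/mol (how far the span above reaches from its median); the margin tells how well the one level can stand in for the other in this class, not how accurate either is. On this step: -60.2 kcal/mol less 4.5 kcal/mol gives -64.7 kcal/mol; the calculation at ωB97M-V/def2-TZVP has -64.8 kcal/mol, 0.1 kcal/mol away, inside the margin.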